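`C/[N:1]=[CH:8]/[O:5][CH:6]=O>>C[N:1]([CH:8]=[O:5])[CH:6]=O`

`C/[N:1]=[CH:8]/[O:5][C:6](=O)c1ccccc1>>C[N:1]([CH:8]=[O:5])[C:6](=O)c1ccccc1`

The two reactions shown share their class: either one, taken from left to right as drawn, is a Mumm rearrangement.

One group tells these two apart: C6 carries a hydrogen atom in the hydrogen member and a phenyl ring in the phenyl member. In both, what goes in is a single molecule whose reacting part is an open chain. A methyl group sits on N1, N1 is double-bonded to C8, C8 bears a hydrogen and is single-bonded to O5, and O5 is joined to C6, the carbon of an acyl group with its own carbon-oxygen double bond. What comes out is again one molecule: N1 now holds three carbons, the methyl carbon, C8 and C6, and C8 and C6 each carry a doubly bonded oxygen. Between the two sides, the right-hand side has N1-C6, which the left-hand side lacks, and O5-C6 is gone. C8-O5 rises to a double bond, and C8-N1 drops to a single bond. The changed group stands directly on C6, an atom whose bonds change, on both sides. Its neighbours at C6 are O5 and the doubly bonded oxygen on the left-hand side, N1 and that same oxygen on the right-hand side. In the phenyl member the ring carbon bonded to C6 is next to that atom, and the other five ring carbons lie further off.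

Right-hand side less left-hand side, taken between the reactant and the product, each at its lowest located minimum: that is either member's reaction energy; reaction energies are ranked with their signs, the more negative being the lower, and not ranked at 1.0 kcal/mol or less apart; the level B3LYP-D3(BJ)/def2-SVP and electronic energy are common to the four reaction energies; the same structures, those optimised in the gas phase, are used in both media.

The reaction energies in the gas phase are -23.0 kcal/mol (the hydrogen member) and -19.6 kcal/mol (the phenyl member); the difference comes to 3.4 kcal/mol, and the lower value belongs to the hydrogen member.

In a conductor-like polarizable continuum model of acetonitrile the hydrogen member shows a reaction energy of -24.8 kcal/mol, the phenyl member one of -20.3 kcal/mol: the hydrogen member is lower in reaction energy by 4.5 kcal/mol.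

Run the phenyl member's reaction forwards and the hydrogen member's backwards, on paper: the energy of that exchange is the phenyl member's reaction energy less the hydrogen member's.

On going from the gas phase to the conductor-like model of acetonitrile the reaction energy of the hydrogen member shifts by -1.8 kcal/mol, the one of the phenyl member by -0.7 kcal/mol; the difference reads +3.4 kcal/mol in the gas phase and +4.5 kcal/mol in the conductor-like model of acetonitrile and so changes by 1.1 kcal/mol.

The count for this class covers 136 pairs built from 109 reactions: 0.7 kcal/mol is the median size of a difference's change, 0.9 kcal/mol that of a reaction energy's shift; in eight pairs out of ten the change is 1.2 kcal/mol or less; 96 pairs can be ranked in the gas phase, and in the conductor-like model of acetonitrile the ranking is unchanged in 92, reversed in none and lost, as too close, in 4; that count includes this pair.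

In the case of one more pair from this class, estimate the difference in the conductor-like model of acetonitrile by the one in the gas phase; eight times out of ten the two lie within 1.2 kcal/mol; the lower member stays the lower in 92 of 96 pairs that can be ranked; for a single reaction energy the median shift is 0.9 kcal/mol, above the difference's 0.7 kcal/mol yet under two times that; what is measured is the change of medium, not the error of the continuum model.

This pair: a change of 1.1 kcal/mol in the difference, within the 1.2 kcal/mol that covers eight pairs in ten; and the hydrogen member keeps the lower reaction energy from the gas phase to the conductor-like model of acetonitrile.

How often such an estimate holds was counted on some computed cases of the class; for further cases it may hold less often.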